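Student: How far along its path does the saddle point of this step lie, and where does that place the step among others of its kind?

Tutor: Let us start with the groups that the drawing puts at the reacting atoms, and take them one at a time: `C=CC[N:5]=[N+:6]=[N-:2].C[C:7]#[C:1]C(F)F>>C=CC[n:5]1[n:6][n:2][c:1](C(F)F)[c:7]1C`. On the left stands the azide `C=CC[N:5]=[N+:6]=[N-:2]`. Its chain of three nitrogens runs N5, N6, N2. N5 carries an allyl group: a methylene carbon is bonded to N5, and that methylene carries a terminal carbon-carbon double bond. N6 and N2 carry no substituent, and the formal charges are drawn as plus on N6 and minus on N2. The partner is the alkyne `C[C:7]#[C:1]C(F)F`, with its triple bond between C7 and C1. C7 carries a methyl group. C1 carries a difluoromethyl group, a carbon with two fluorines and one hydrogen. As drawn, from left to right, this step is a 1,3-dipolar cycloaddition of an azide to an alkyne.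

Now, which atoms meet? Two bonds form: N5-C7 and N2-C1. N5, the nitrogen with the allyl group, bonds to the carbon with the methyl group. N2, the end nitrogen of the chain, bonds to the carbon with the difluoromethyl group. The drawing keeps N5, N6 and N2 linked in a row and keeps C7 bonded to C1, so the two chains close into a ring. Count round it in the product `C=CC[n:5]1[n:6][n:2][c:1](C(F)F)[c:7]1C`: N5, N6, N2, C1, C7, which makes five atoms, three nitrogens and two carbons. The product is drawn with no formal charges. Each group stays on the atom that carried it: the allyl group on N5, the methyl group on C7, the difluoromethyl group on C1. The allyl and methyl groups therefore stand on neighbouring ring atoms, and the difluoromethyl group stands on the ring carbon bonded to N2. N6 and N2 remain free of substituents. The terminal double bond of the allyl group is drawn alike on both sides of the arrow.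

Energies are electronic, at B3LYP-D3(BJ)/def2-SVP in the gas phase, counted from the complex of the two partners; how far a bond has come means the share made of its change in Wiberg bond order between the path's two ends. This step's barrier is 19.1 kcal/mol and its reaction energy -71.7 kcal/mol. The saddle point has N5-C7 at 2.21 Å (bond order 0.26) and N2-C1 at 2.17 Å (bond order 0.29). 21%: so far, on the mean, the two forming bonds have come at the saddle point; over 204 steps of the class, computed alike, the median is 22%, and the middle eight tenths run from 21% to 24%: this step lies at the lower edge of that span, within a point of its end. Halved at the median of their reaction energies, -66.6 kcal/mol, these steps show a median of 21% at the saddle points of the more downhill half and of 22% in the other half: within a point of each other: in this class the two halves do not part; this step is of the more downhill half. Beside two other classes computed alike, from the most downhill on, each with its median reaction energy and the median of how far the bonds have come at its saddle points: this step's class, 204 steps: -66.6 kcal/mol, 22%; a Claisen-type [3,3]-sigmatropic rearrangement of an allyl vinyl or allyl aryl ether, sulfide or amine, 2,211 steps: -16.3 kcal/mol, 44%; a four-centre beta-elimination of a 2-substituted ethylsilane, 117 steps: -7.2 kcal/mol, 54%. Within 2 points of the median of this step's class: there lie eight of ten or more of its steps, and so much a next step of the class has to allow for.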